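Question: how does dihydrogen add to the ring carbonyl group of `O=c1[nH]cn[nH]1`, what does the saddle point look like, and how high is the barrier?

The reaction is `[H][H].c1n[nH][c:7](=[O:1])[nH]1>>C1=NN[CH:7]([OH:1])N1`. In the reactant ring, C7 carries the exocyclic oxygen O1 as a double bond, and both ring neighbours of C7 are nitrogen atoms that each bear a hydrogen. The other reactant is `[H][H]`, made of Ha and Hb alone. In the product `[OH:1][CH:7]1NC=NN1` C7 has four single bonds: to its two nitrogen neighbours, to Hb and to a hydroxyl group made of O1 and Ha. Reading the two sides against each other, O1-Ha forms, C7-Hb forms and Ha-Hb breaks, while C7-O1 drops to a single bond. The four reacting atoms O1, Ha, Hb and C7 close a ring of four atoms at the saddle point.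

From the structures alone, the forecaster reasoned that the two hydrogens would divide their roles unevenly, with the one going to carbon expected to be hydride-like and the one going to oxygen proton-like. The forecaster expected a costly step, because a strong bond between the hydrogens would have to be given up with scant new bonding in return. The forecaster argued that the nitrogen lone pairs should polarise the carbonyl group and ease the transfer to oxygen. It reasoned that the same delocalisation should stabilise the reactant ring and be forfeited in the product. At the saddle point the forecaster pictured the bond between the hydrogens as stretched and depleted, and it pictured the new bond to carbon as still long and only partly made.

Bond orders (Wiberg, IAO basis) and IAO charges are ours, at B3LYP-D3(BJ)/def2-SVP on the geometries of the RGD1 data set. The saddle point and the energies are that set's own: electronic energies at B3LYP-D3/TZVP in the gas phase, each side as the set optimised it, each molecule on its own. The set assigned the saddle point to this reaction with a trained classifier, and it reports no path followed from it at a DFT level.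

The calculation gives for the geometry of the four-atom ring O1-Ha at 1.09 Å and C7-Hb at 1.94 Å and Ha-Hb at 1.30 Å at the transition state. On the carbon-hydrogen distance: the forecast of 1.50 Å for C7-Hb is 0.44 Å shorter than the calculated value. On the distance between the two hydrogens: the forecast of 1.02 Å for Ha-Hb is 0.28 Å shorter than the calculated value.

How far has each bond come? In bond order, Ha-Hb has made 73% of its change in bond order, and C7-Hb has made 22% of its change in bond order. On these two bonds: the blind forecast that Ha-Hb would be further along than C7-Hb at the transition state holds: at the transition state, C7-Hb is less advanced than Ha-Hb. For the bond to oxygen, O1-Ha has made 60% of its change in bond order at the transition state. How is the charge spread over the two hydrogens? The calculation finds Ha with a charge of 0.29 e and Hb with a charge of -0.48 e. As to where the saddle point stands between the two sides, this is a central transition state.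

Now the energies. The calculation gives a 67.9 kcal/mol barrier above the separate reactants. On the height of the barrier: the blind forecast of 72.0 kcal/mol for the barrier lies 4.1 kcal/mol over the calculated value. Comparing the two sides, the calculation gives a 7.3 kcal/mol reaction energy. For the back reaction it gives a reverse barrier of 60.6 kcal/mol above the product.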